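In `CC(=O)O[C:3]1=[CH:4][C:8](=O)[C@H:2]1C#N>>CC(=O)O/[C:3]([CH:4]=[C:8]=O)=[CH:2]\C#N`, which of the bonds C8-C2, C8-C4, C3-C2 and C4-C3 is made and which is broken?

The step drawn here, read from left to right, is an electrocyclic ring opening of a cyclobutenone to a vinylketene.

C8-C2 breaks, and no new bond joins atoms that stood apart. C8-C4 rises to a double bond, C3-C2 rises to a double bond, and C4-C3 drops to a single bond.

What sits at these atoms in the reactant? The molecule is a four-membered ring of C3, C4, C8 and C2 with a carbon-carbon double bond between C3 and C4. C3 bears the oxygen of an acetate group and C4 one hydrogen. C8 is the ring carbonyl carbon. C2 is a stereocentre with a hydrogen and the cyano group.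

What is new in the product? It has no ring. C8 is now the ketene carbon, joined to C4 and its oxygen alone, and C2 is an alkene carbon that holds its hydrogen and the cyano group and is no stereocentre.

On geometries from B3LYP-D3(BJ)/def2-SVP throughout: electronic energies in the gas phase, with barriers from the minimum at the reactant end of the path.

-0.5 kcal/mol: by so much this step's barrier moves from B3LYP/def2-SVP, 16.0 kcal/mol, to B3LYP-D3(BJ)/def2-SVP, 15.5 kcal/mol.

The 96 steps of its class computed alike show -0.6 kcal/mol in the median for that change, eight of ten between -1.0 kcal/mol and -0.3 kcal/mol: this step lies inside that span.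

For a next step of this class computed alike, add the class's median to its barrier at B3LYP/def2-SVP and allow 0.4 kcal/mol either way for the barrier at B3LYP-D3(BJ)/def2-SVP: in the class itself that held for eight of ten or more of the steps.

0.5 kcal/mol is this step's miss with nothing added, 0.1 kcal/mol its miss with the median added (16.0 kcal/mol gives 15.4 kcal/mol, against 15.5 kcal/mol at B3LYP-D3(BJ)/def2-SVP); the second is within the allowance.

This step is one of the 96 steps counted.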